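Which bonds form and which break? `CC(=O)[N:12]=[C:10]=O.O=[CH2:9]>>CC(=O)[NH:12][C:10](=O)[CH:9]=O` is the first reaction. I read it bond by bond. C10-C9 forms. N12-H9 forms. C9-H9 breaks. N12-C10 drops to a single bond. Two bonds form, one breaks, and I keep that list in front of me.

Now `C[CH:1]=[O:7].C[C:3](N)=[CH2:2]>>C[C@@H:1]1[O:7][CH2:2][C@:3]1(C)N`, the second reaction. Same drill. C3-C1 forms. C2-O7 forms. C3-C2 drops to a single bond. C1-O7 drops to a single bond. Two bonds form here as well. Nothing breaks outright: each old double bond stays as a single bond.

Next I ask what carries these bonds. Take `CC(=O)[N:12]=[C:10]=O`. An acetyl group sits on N12. N12 is double-bonded to C10, and C10 is double-bonded to an oxygen atom. That is an isocyanate unit with an acetyl group on its nitrogen. Then comes `O=[CH2:9]`, which is formaldehyde. C9 carries the oxygen, H9 and one further hydrogen.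

I follow H9. It starts on C9 and ends on N12. C9 then stands bonded to C10, and it keeps its oxygen and its other hydrogen. C10 keeps its oxygen too. The oxygen on C10 and the oxygen on C9 play no part in the list of changes. The acetyl group stays as it is, with its methyl group and its carbonyl. The result is `CC(=O)[NH:12][C:10](=O)[CH:9]=O`. N12 now carries the acetyl group, the former H9 and C10, each by a single bond. The product is an open chain, and three carbonyl groups stand along it: the acetyl one, the one at C10 and the aldehyde at C9. What is new at the end is a nitrogen with a hydrogen on it and a direct link between two carbonyl carbons. At the saddle point C10, C9, H9 and N12 form a ring of four atoms.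

Now the other drawing. `C[CH:1]=[O:7]` is acetaldehyde. C1 carries a methyl group, one hydrogen and O7. `C[C:3](N)=[CH2:2]` is an enamine. C3 carries a methyl group and an amino group, and it is double-bonded to C2, a methylene end. I join the ends: C1 goes to C3, O7 goes to C2. The result is `C[C@@H:1]1[O:7][CH2:2][C@:3]1(C)N`. Its ring runs from C1 through O7 and C2 to C3 and back to C1. I count the atoms again: a four-membered ring with one oxygen in it. C3 keeps its methyl and amino groups, and C1 keeps its methyl group and its hydrogen. Both C1 and C3 are drawn with a defined configuration. At the saddle point C3, C1, O7 and C2 form a ring of four atoms as well.

Where do the two drawings meet? Each starts from an aldehyde, and in each the aldehyde carbon gains a new carbon-carbon bond. Where do they part? One ends as an open chain, the other as a ring. In one the aldehyde oxygen stays a carbonyl oxygen; in the other it ends up in the ring. Nitrogen stands in both drawings. N12 is a reacting atom. The amino nitrogen carries no label, and none of its bonds change.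

I lay the drawings next to each other and note that one or more of the bonds that form or break in the first reaction end at a hydrogen atom, in the second reaction none does; both start from two molecules and end as one; the two are paired because their electronic barriers lie within 5.0 kcal/mol, their heavy atoms within three, they share no molecule and are not of one class.

In the drawing with formaldehyde, hydrogens sit on the acetyl methyl group and on C9. In the drawing with acetaldehyde, hydrogens sit on two methyl groups, on C1, on C2 and on the amino group. Of all of these, H9 is the one hydrogen that moves.

All barriers here stand at ωB97M-V/def2-TZVP on geometries from B3LYP-D3(BJ)/def2-SVP in the gas phase; each barrier is counted from the separated molecules. Temperature 298.15 K; zero-point and thermal terms from a frequency calculation at B3LYP-D3(BJ)/def2-SVP.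

The first reaction's barrier in kcal/mol: electronic energy 70.3; with zero-point energy 68.2; enthalpy 67.6; free energy (harmonic, 1 atm) 78.5; free energy (low modes after Grimme, 1 M) 77.1.

From electronic energy to free energy, the second reaction's barrier in kcal/mol reads 66.3 (electronic energy), 67.1 (zero-point energy added), 66.4 (enthalpy), 79.3 (free energy, harmonic, 1 atm), 77.5 (free energy, low modes after Grimme, 1 M).

From 1 atm to 1 M both free-energy barriers fall by 1.9 kcal/mol at 298.15 K (RT ln 24.46): in each reaction two molecules become one saddle point. Apart from the standard state, the last step moves the first reaction's barrier by about +0.4 and the second's by about +0.1 kcal/mol: the low modes' treatment after Grimme.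

The first reaction's barrier is the higher by 4.0 kcal/mol in electronic energy; in free energy (low modes after Grimme, 1 M) no more than 1.0 kcal/mol lies between the two. Step by step, the first reaction's barrier less the second's changes by -2.9 with zero-point energy, by +0.1 on the way to enthalpy, by -2.0 on the way to free energy and by +0.4 kcal/mol in the last step: together -4.4 kcal/mol, from +4.0 kcal/mol in electronic energy to -0.4 kcal/mol in free energy (low modes after Grimme, 1 M); a plus raises the first reaction's barrier against the second's. The largest of the four parts is that of zero-point energy; that step leads in 57 of every 100 pairs of this kind (a hydrogen at the changing bonds in one reaction alone; both from two molecules to one) chosen as this one is, computed alike, in which one step leads at all. Adding zero-point energy moves the first reaction's barrier by -2.1 and the second reaction's by +0.8 kcal/mol: the first reaction's step is the lower.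

I go back to the drawing: C9-H9 sits in formaldehyde, on the carbon that ends up bonded to C10. Before anything changes the first reaction has five bonds to hydrogen as drawn, the second eleven. The first reaction has five modes above 2,500 cm-1 in the two separate molecules and four at the saddle point; the second has eleven and eleven; in both the first count equals the number of bonds to hydrogen atoms; C9-H9, the one bond to hydrogen that breaks in the first reaction, stands beside one such mode that is missing at its saddle point; the second reaction has no bond to hydrogen that breaks and keeps every such mode. The modes above 2,500 cm-1 move the first reaction's barrier by -4.3 and the second's by -0.4 kcal/mol: the first reaction's part is the lower; all other modes together move the first's by +2.2 and the second's by +1.2 kcal/mol.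

The zero-point step is the lower where a hydrogen is among the atoms whose bonds form or break, as in 67 of 100 pairs of this kind; here every pair of the kind is counted, whichever step leads, and only the two zero-point steps are compared. In the first reaction one stretch of a bond to hydrogen, a mode above 2,500 cm-1, is there in the two separate molecules and not at the saddle point: that of the bond that breaks; its zero-point energy comes off the barrier; all other modes together close again 1.0 kcal/mol of the gap of 3.9 kcal/mol that the modes above 2,500 cm-1 put between the two zero-point steps.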